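What can I read off this step from its two structures, atom by atom?

Start with what sits on the reacting atoms in `C[BH-:9](C)[O+:3]=[C:2](C)c1ccc(Cl)cc1>>C[B:9](C)[O:3][C@H:2](C)c1ccc(Cl)cc1`: B9 carries two methyl groups and H9, and C2 carries a methyl group and a para-chlorophenyl ring. As drawn, from left to right, this step is a hydride shift from boron to carbon in the Lewis adduct of a borane and a carbonyl compound. On the left stands a single molecule with a formal negative charge on B9 and a formal positive charge on O3; O3 is bonded to B9 and doubly bonded to C2. In this molecule C2 lies two bonds from B9, through O3. On the right stands a single neutral molecule, an alkoxyborane in which C2 is a stereocentre, drawn in one configuration. The left side carries no stereo mark at C2.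

On the product side one bond is new, H9-C2, and one is gone, B9-H9. C2-O3 drops to a single bond. B9 has three bonds on the product side, where it had four on the reactant side. C2 has four neighbours on the product side, where it had three on the reactant side, and it is now a benzylic carbon bearing the former H9. Both formal charges are gone.

For both reaction energies the reactant side's energy is taken off the product side's: a difference between the reactant and the product, each at its lowest located minimum; everything here is at B3LYP-D3(BJ)/def2-SVP in the gas phase, the geometries and harmonic frequencies too; in this class one molecule becomes another. The electronic reaction energy of this step, -37.8 kcal/mol, becomes -35.8 kcal/mol with zero-point energy: the correction amounts to +2.0 kcal/mol. With the count of molecules unchanged no vibration is won from free motion or lost to it; each vibration holds zero-point energy even at absolute zero, and the correction comes from how stiff the vibrations are on either side. Whatever the class, over 14,077 computed steps in which one molecule becomes another, the largest with 26 non-hydrogen atoms, the middle one of the corrections is 0.0 kcal/mol; four in five stay between -0.9 kcal/mol and +1.8 kcal/mol; where no class is known, nothing is added to the electronic reaction energy; keep a margin of 1.8 kcal/mol. In this class by itself 253 steps are counted: a median correction of +2.6 kcal/mol, with four in five from +2.1 kcal/mol to +2.8 kcal/mol; this step's own correction lies under that range. Knowing the class sharpens the estimate: add 2.6 kcal/mol to the electronic reaction energy of a further step to reach the one with zero-point energy, margin 0.5 kcal/mol, that range's farthest reach from its median; it is the correction's spread that the margin measures: how accurate the reaction energy is at this level is another matter. On this step the coarser rule adds nothing: -37.8 kcal/mol against -35.8 kcal/mol computed, 2.0 kcal/mol apart, outside the coarser rule's margin of 1.8 kcal/mol. Worked with the class's median, -37.8 kcal/mol plus 2.6 kcal/mol comes to -35.2 kcal/mol, 0.6 kcal/mol from the computed -35.8 kcal/mol, outside the class's margin of 0.5 kcal/mol; the nearer estimate is the class's.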